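The starting molecule is an open chain: an imine carbon that bears a methyl group is joined to a carbon carrying an amino group and an acetyl group. In the product the acetyl group sits on nitrogen as an amide, beside an alkene with an amino end. The whole change is `[H]/[N:3]=[C:4](/C)[CH:6](N)[C:9](C)=O>>C[C:9](=O)[NH:3]/[C:4](C)=[CH:6]/N`. N3-C9 forms and C9-C6 breaks, and the reacting atoms close a ring of four atoms at the transition state.

Bond by bond, the Wiberg order (IAO basis, at B3LYP-D3(BJ)/def2-SVP) at the reactant end of the path, then at the transition state, then at the product end: N3-C9 0.02, 0.32, 1.20; C9-C6 0.93, 0.24, 0.02; C4-C6 0.94, 1.22, 1.74; N3-C4 1.93, 1.20, 1.01.

C9 is the carbonyl carbon of the acetyl group, C6 the carbon that bears the amino group, and N3 the imine nitrogen with its one hydrogen. For these atoms the calculation finds that among the bonds that form or break the one furthest along at the transition state is C9-C6, which breaks, at 76% of its change in bond order; the one least far along is N3-C9, which forms, at 26%.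

A synchronicity of 1 would mean that the bonds that form or break (N3-C9 and C9-C6) have all gone through the same share of their change in bond order at the transition state; it is 0.51, and the bonds that only change their order are not counted in it.

Again reactant end, transition state, product end of the path: the labelled atoms' IAO charges, at B3LYP-D3(BJ)/def2-SVP, in e: C9 0.37, 0.39, 0.42; C6 -0.07, -0.07, -0.06; C4 0.20, 0.15, 0.03; N3 -0.43, -0.55, -0.31.

N3 is drawn as an imine nitrogen on the reactant side and as an amide nitrogen on the product side, with C4 as its neighbour throughout. Along the computed path, of the three places it is at the transition state that N3 is most negative: by 0.12 e against the reactant end of the path, by 0.24 e against the product end.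

Added up over the changing bonds that end at one atom, the Wiberg orders at the reactant end of the path, at the transition state and at the product end come to: N3 (N3-C9 and N3-C4): 1.95, 1.52, 2.21, lowest at the transition state.

Lowest at the transition state, by 0.10 or more against both ends, in 95, neither lowest nor highest by that much in 5, highest in 0: that is how the sum of the orders of an atom's changing bonds stands in every 100 labelled atoms, in the steps computed for this set as this one was, that have two or more such bonds and are more negative at the transition state than at either end of the path; N3 is among the 95 with the lowest sum at the transition state.

For the passage of the acetyl group from C6 to N3, the computed path has a barrier in electronic energy above the minimum at the reactant end of the path at ωB97M-V/def2-TZVP//B3LYP-D3(BJ)/def2-SVP in the gas phase that comes to 61.5 kcal/mol.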